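`C/[CH:4]=[CH:1]\[CH:6]=[O:9].CCO[CH:8]=[C:2](C)C`

I start with what is drawn. The aldehyde has C6 double-bonded to O9. C6 is joined to C1, and C1 shares a double bond with C4. C4 carries a methyl group. In the other partner, C8 shares a double bond with C2. C8 carries an ethoxy group. C2 carries two methyl groups. Here is the step: `C/[CH:4]=[CH:1]\[CH:6]=[O:9].CCO[CH:8]=[C:2](C)C>>CCO[C@@H:8]1[O:9][CH:6]=[CH:1][C@H:4](C)[C:2]1(C)C`. The step drawn here, read from left to right, is a hetero-Diels-Alder reaction of a heterodiene with an alkene.

I read two new bonds off it: C4-C2 forms and O9-C8 forms. C6-O9 drops to a single bond. C2-C8 drops to a single bond. C4-C1 drops to a single bond, and C1-C6 rises to a double bond. The product holds a ring of six atoms. I am following the exo path.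

What would one expect from these structures alone? The forecaster reasoned that C2 would be the electron-rich end of its double bond. It reasoned that C4 would be the electron-poor site of the aldehyde. It expected these two atoms to pair up. C4-C2 should be the more advanced bond at the saddle point, and O9-C8 should lag. The forecaster expected the methyl groups on C2 and C4 to raise the barrier and the pairing to lower it. It pictured a single transition state and a path in two stages. The forecaster concluded that the transition state would be early because the second bond would be barely begun.

Now I walk the path. One convention comes before any energy: unless something else is named, an energy here is an electronic energy at B3LYP-D3(BJ)/def2-SVP in the gas phase and a barrier is counted from the complex of the two partners. For the bonds, the charges are IAO charges and the bond orders are of Wiberg's kind, in the IAO basis.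

Where does the transition state lie? The transition state is reached at 38% of the stretch of the path in which the bonds change. I watch C4-C2 and O9-C8 at that point. 38% of the way along the stretch of the path in which the bonds change, the electronic energy at B3LYP-D3(BJ)/def2-SVP in the gas phase lies 22.3 kcal/mol above the complex of the two partners; C4-C2 measures 2.01 Å (bond order 0.50), O9-C8 measures 2.35 Å (0.20). The blind forecast that the transition state would be early holds: judged by how far the bond changes have come at the transition state, 37% on average (under 40% early, over 60% late), the transition state is early; the per cent of the stretch says where it lies on the way, which is another measure.

The calculation offers two barriers. One is a 25.8 kcal/mol barrier at ωB97M-V/def2-TZVP//B3LYP-D3(BJ)/def2-SVP in the gas phase, in electronic energy, above the complex of the two partners. The other is a 22.3 kcal/mol barrier at B3LYP-D3(BJ)/def2-SVP in the gas phase, in electronic energy, above the complex of the two partners. The blind forecast of 21.0 kcal/mol for the barrier in electronic energy above the complex of the two partners at B3LYP-D3(BJ)/def2-SVP in the gas phase was 1.3 kcal/mol too low, which counts as a hit.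

Do the two new bonds change together or one after the other? The blind forecast that C4-C2 would change before O9-C8 along the path holds: along the path O9-C8 lags behind C4-C2. I check each bond on its own. C4-C2 reaches half of its change at 37% of the stretch of the path in which the bonds change, and O9-C8 reaches half of its change at 65% of that stretch. Concerning the shape of the path, the blind forecast that the path would run in two stages does not hold: the path has a single stage.

I return to C4-C2 and O9-C8 once more. 98% of the way along the stretch of the path in which the bonds change, the electronic energy at B3LYP-D3(BJ)/def2-SVP in the gas phase lies 8.7 kcal/mol below the complex of the two partners; C4-C2 measures 1.56 Å (bond order 0.95), O9-C8 measures 1.57 Å (0.82). From the point at 98% of that stretch the energy has 14.9 kcal/mol yet to fall to the minimum at the product end of the path. The calculation gives a reaction energy of -23.6 kcal/mol at B3LYP-D3(BJ)/def2-SVP in the gas phase, in electronic energy, between the minima at the two ends of the path.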